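`C=[C:4]1O[C:6]1=O.C=[C:1]=[NH:5]`

Two bonds have to be made, C4-C1 and N5-C6, and one has to be given up: C6-C4 breaks. Read from the drawn structures, `C=[C:4]1O[C:6]1=O` is a three-membered ring of C4, an oxygen and C6. C4 carries a methylene group outside the ring, and C6 is a carbonyl carbon. The partner, `C=[C:1]=[NH:5]`, has C1 doubly bonded both to N5 and to a methylene carbon. In the product `C=[c:1]1[nH:5][c:6](=O)o[c:4]1=C` the pair C1 and N5 stands between C4 and C6, so the small ring has become a five-membered one. The reacting atoms C4, C1, N5 and C6 form a ring of four atoms at the transition state.

What has to be known before any of this is believed? Whose numbers these are, to begin with.

The RGD1 data set gives the saddle point and the energies: electronic energies at B3LYP-D3/TZVP in the gas phase, each side as the set optimised it, each molecule on its own. Ours, on the set's geometries, are the bond orders (Wiberg, IAO basis) and the IAO charges, at B3LYP-D3(BJ)/def2-SVP. The set assigned the saddle point to this reaction with a trained classifier, and it reports no path followed from it at a DFT level.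

How close are the reacting atoms at the saddle point? The optimised structure has C4-C1 at 2.28 Å and N5-C6 at 1.50 Å and C6-C4 at 1.64 Å at the transition state. Distances alone say nothing about shares of change, and the next question is which of the two new bonds has come further. In bond orders, the bond order of C4-C1 at the transition state, 0.22, is smaller than that of N5-C6, 0.81. Set against what each bond has to change between reactant and product, N5-C6 stands at 73% of its change in bond order at the transition state, and C4-C1 stands at 22% of its change in bond order. And the bond that breaks? Here C6-C4 stands at 40% of its change in bond order, and at the transition state, N5-C6 is further along than C6-C4. What of N5-C1, which is drawn double in the reactant? The calculation assigns it a bond order of 1.59 for N5-C1 at the transition state.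

Which side does the saddle point look like? Over the whole set, the three forming and breaking bonds have made 45% of their change in bond order on average, and the saddle point is central.

Only now the energies. How high is the climb? The computed answer is a barrier above the separate reactants that comes to 41.2 kcal/mol. How do the two sides compare? The step has a reaction energy that comes to -78.7 kcal/mol. And what does the way back cost? It faces a reverse barrier of 120.0 kcal/mol above the product.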